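At the reactant end of the path stands an open chain, `C/[N:5]=[C:2](/[N:6]=[N+:3]=[N-:8])c1ccc(-c2cccc(F)c2)cc1`. Its carbon C2 carries three neighbours: a benzene ring that bears a second, fluorinated benzene ring, the nitrogen N5 and the nitrogen N6. N5 is joined to C2 by a double bond and holds a methyl group. N6 starts a chain of three nitrogens, N6, N3 and N8, with a formal positive charge on N3 and a formal negative charge on N8. N5 and N8 share no bond here.

The step as drawn, with its reacting atoms labelled, is `C/[N:5]=[C:2](\c1ccc(-c2cccc(F)c2)cc1)[N:6]=[N+:3]=[N-:8]>>C[n:5]1[c:2](-c2ccc(-c3cccc(F)c3)cc2)[n:6][n:3][n:8]1`. The step drawn here, read from left to right, is an azide-tetrazole ring closure. The product, `C[n:5]1[n:8][n:3][n:6][c:2]1-c1ccc(-c2cccc(F)c2)cc1`, holds a ring of five atoms, four nitrogens and one carbon. Its members are N5, C2, N6, N3 and N8, and the methyl group stays on N5 while the benzene rings stay on C2. One bond forms in the drawing, N5-N8, and it closes the ring. Further bonds keep their atoms and change in order. The bond orders are of Wiberg's kind, in the IAO basis. By these computed orders, C2-N6 goes up, while N5-C2 and N3-N8 go down. In the drawing, with the new ring in its Kekulé form, N3-N8 stays a double bond and N6-N3 drops from double to single.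

Where does the transition state lie? What follows is electronic energy at B3LYP-D3(BJ)/def2-SVP in the gas phase wherever nothing else is named, with each barrier counted from the minimum at the reactant end of the path. The pair to look at is N5 and N8, the two atoms that the new bond must join. At 1% of the stretch of the path in which the bonds change the electronic energy at B3LYP-D3(BJ)/def2-SVP in the gas phase is 9.8 kcal/mol above the minimum at the reactant end of the path, with N5-N8 at 2.52 Å (bond order 0.11). The saddle point itself comes next. The transition state comes at 32% of the stretch of the path in which the bonds change. Judged by how far the bond changes have come, the transition state is early.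

How high does that saddle point stand above the open chain? The calculation finds a barrier in electronic energy above the minimum at the reactant end of the path at B3LYP-D3(BJ)/def2-SVP in the gas phase that comes to 13.0 kcal/mol, with a barrier in electronic energy above the minimum at the reactant end of the path at ωB97M-V/def2-TZVP//B3LYP-D3(BJ)/def2-SVP in the gas phase that comes to 13.8 kcal/mol beside it.

Does the path pause on the way at an intermediate, or does it pass straight through? The path runs in one stage.

What remains is the new bond itself. How far along the stretch does it come to the midpoint of its change? N5-N8 reaches half of its change at 59% of the stretch of the path in which the bonds change. The next place to look is the centre of the stretch, with the same pair of atoms, N5 and N8, in view. At 50% of the stretch of the path in which the bonds change the electronic energy at B3LYP-D3(BJ)/def2-SVP in the gas phase is 11.2 kcal/mol above the minimum at the reactant end of the path, with N5-N8 at 1.99 Å (bond order 0.52). At 50% of that stretch the path is not yet at its end: the energy there lies 29.3 kcal/mol above the minimum at the product end of the path. For the step as drawn there is a reaction energy in electronic energy between the minima at the two ends of the path at B3LYP-D3(BJ)/def2-SVP in the gas phase that comes to -18.1 kcal/mol.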